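Take the ring of atoms in which the bonds change: at the saddle point it has five members, and you can trace them in the reaction as drawn, `[H]/[N:4]=[N+:5](/C(O)(O)O)[CH2-:7].C[CH3:3]>>C[CH2:3][CH2:7][N:5](C(O)(O)O)[NH2:4]`. A carbon-carbon bond forms, a hydrogen-nitrogen bond forms, a carbon-hydrogen bond breaks and a nitrogen-nitrogen double bond becomes a single bond: this pattern the step shares with the other members of its class, steps that start from two molecules, all from a public data set, all recomputed at one level. For the class it counts which bonds change and which of them share an atom, nothing else in the molecules; no member has more than 9 non-hydrogen atoms. What are the two molecules? One is ethane, and its reacting carbon, C3, bears H3, two other hydrogens and a methyl group. The other has N4, N5 and C7 in a row. N4 carries a single hydrogen and is double-bonded to N5. N5 has a formal positive charge and also bears a carbon with three hydroxyl groups. C7 is a methylene end with a formal negative charge. Which bonds change between these atoms? C7-C3 forms, joining the two molecules carbon to carbon. C3-H3 breaks, and N4-H3 forms. N5-N4 drops to a single bond. What is new in the product? N5 now bears a three-carbon chain through C7, and C3 is a methylene group within that chain. N4 bears two hydrogens, the former H3 being one of them. N5 and C7 carry no formal charge, and N5 has three single bonds. Both barriers count from the separated molecules, at B3LYP-D3(BJ)/def2-SVP in the gas phase, with geometries and harmonic frequencies of that level; in this class two molecules meet at the saddle point. At absolute zero the vibrations still hold energy, the zero-point energy; its change up to the saddle point corrects the electronic barrier. For this step the calculation gives 38.1 kcal/mol in electronic energy and 37.3 kcal/mol with zero-point energy: its correction is -0.8 kcal/mol. Counted over 36 of the class's steps, the correction has a median of -1.1 kcal/mol; the middle four fifths reach from -2.0 kcal/mol to -0.4 kcal/mol; the step told here lies inside that range. An estimate for a further step of the class: its electronic barrier with 1.1 kcal/mol taken off, give or take 0.9 kcal/mol; at least four counted steps in five bear that out. Here: 37.0 kcal/mol with the median correction, 37.3 kcal/mol by the calculation: 0.3 kcal/mol apart, inside the margin.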